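Which bonds have to be made and broken here, and between which named atoms? Here is the reaction as drawn: `O[C@@H]1[C@H]2[C@@H]1[CH2:3][O:8]2>>[H][H].O[C@@H]1[C@H]2[C@@H]1[C-:3]=[O+:8]2`. A hydrogen-hydrogen bond forms, two carbon-hydrogen bonds break and a carbon-oxygen single bond becomes a double bond: this step and the other members of its class, steps that start from one molecule, taken from two public data sets and computed anew, share this pattern of bonds. The class takes in which changing bonds share an atom and leaves out all else in a structure; in size the members go up to 8 non-hydrogen atoms.

H3a-H3b is the new bond, and C3-H3a and C3-H3b are the two that break. What do you see at C3? In the reactant, `O[C@H]1[C@H]2[CH2:3][O:8][C@@H]12`, C3 is a methylene carbon: it bears H3a and H3b and is bonded to O8 on one side and to a ring carbon on the other. And O8? It is an ether oxygen that joins C3 to a second ring carbon. Those two ring carbons are bonded to each other, and with C3 and O8 they make up a four-membered ring. The same two carbons also belong to a three-membered ring, whose third carbon bears a hydroxyl group and one hydrogen. What becomes of H3a and H3b? They are now a molecule of dihydrogen, `[H][H]`. In the other product, `O[C@H]1[C@H]2[C-:3]=[O+:8][C@@H]12`, C3 bears no hydrogen and a formal negative charge, O8 bears a formal positive charge, and C3-O8 rises to a double bond. At the saddle point, C3, H3a and H3b form a three-membered ring, and O8 lies outside it.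

One level throughout, B3LYP-D3(BJ)/def2-SVP, geometries and harmonic frequencies included; 298.15 K, an ideal gas at 1 atm; in this class one molecule passes through the saddle point; each barrier is taken from the minimum at the reactant end of the path. Zero-point energy, thermal enthalpy and entropy all change on the way up; the first two changes, and minus the temperature times the third, make the electronic barrier a free energy of activation. -7.7 kcal/mol: that is the correction of this step, whose barrier is 86.2 kcal/mol in electronic energy and 78.5 kcal/mol in free energy. A lone molecule gives up neither its translation nor much of its rotation on the way up, so the entropy term stays small: -0.2 kcal/mol. Four in five of 64 counted steps of the class show a correction from -7.2 kcal/mol to -6.1 kcal/mol, median -6.5 kcal/mol; this step's correction lies under that range. For a further step of the class: its electronic barrier less 6.5 kcal/mol, margin 0.7 kcal/mol: enough in at least four of five counted steps. On this step the rule predicts 79.7 kcal/mol, the calculation finds 78.5 kcal/mol, 1.2 kcal/mol away, outside the margin.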